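`CCC(=O)[C:2]1=[CH:8][C@H:5](C)[O:1][C:3](=O)[CH2:9]1`

A: A methyl group sits on C5, next to O1, and a propanoyl group sits on C2, next to C8 and C9: `CCC(=O)[C:2]1=[CH:8][C@H:5](C)[O:1][C:3](=O)[CH2:9]1>>CCC(=O)[C:2](/[CH:8]=[CH:5]\C)=[CH2:9].O=[C:3]=[O:1]`.

B: And the ring itself?

A: The ring has six atoms, and it holds an ester group. C3 carries the carbonyl oxygen and is joined to O1 and C9.

B: Which bonds change?

A: C9-C3 and C5-O1 break. C2-C8 drops to a single bond. C9-C2 rises to a double bond, C8-C5 rises to a double bond and O1-C3 rises to a double bond. The step drawn here, read from left to right, is a retro-hetero-Diels-Alder loss of carbon dioxide from a 3,6-dihydro-2-pyranone to a diene.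

B: What would someone make of the barrier from the structures alone?

A: The forecaster reasoned that C5 would become a stabilized allylic center as C5-O1 stretched. It expected the methyl group and the propanoyl group to lower the barrier relative to the bare ring.

B: And the reaction energy?

A: The forecaster reasoned that carbon dioxide was an exceptionally stable fragment and that the product diene was conjugated with the ketone. It assumed that the lost ester group would count against this. It concluded that the step should be downhill on the electronic surface.

B: How high is the climb, then?

A: Barriers are counted from the reactant at its lowest located minimum; unless something else is named they are given in electronic energy, in the gas phase, at ωB97M-V/def2-TZVP//B3LYP-D3(BJ)/def2-SVP. The saddle point carries a 52.2 kcal/mol barrier in electronic energy above the reactant at its lowest located minimum at ωB97M-V/def2-TZVP//B3LYP-D3(BJ)/def2-SVP in the gas phase. The blind forecast of 40.0 kcal/mol for the barrier in electronic energy above the reactant at its lowest located minimum at ωB97M-V/def2-TZVP//B3LYP-D3(BJ)/def2-SVP in the gas phase was 12.2 kcal/mol too low.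

B: Take the other kinds of energy in turn.

A: Next comes a 49.9 kcal/mol barrier in electronic energy with zero-point energy above the reactant at its lowest located minimum at ωB97M-V/def2-TZVP//B3LYP-D3(BJ)/def2-SVP in the gas phase. After that comes a 50.1 kcal/mol barrier in enthalpy above the reactant at its lowest located minimum at ωB97M-V/def2-TZVP//B3LYP-D3(BJ)/def2-SVP in the gas phase. The step then shows a 50.2 kcal/mol barrier in free energy (harmonic, 1 atm) above the reactant at its lowest located minimum at ωB97M-V/def2-TZVP//B3LYP-D3(BJ)/def2-SVP in the gas phase. The Grimme treatment brings a 50.0 kcal/mol barrier in free energy (low modes after Grimme, 1 atm) above the reactant at its lowest located minimum at ωB97M-V/def2-TZVP//B3LYP-D3(BJ)/def2-SVP in the gas phase.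

B: What is the standard state doing in these figures?

A: The standard state names the pressure of a gas or the concentration of a dissolved species at which a free energy is quoted. Moving to the molar state, the calculation reports a 50.2 kcal/mol barrier in free energy (harmonic, 1 M) above the reactant at its lowest located minimum at ωB97M-V/def2-TZVP//B3LYP-D3(BJ)/def2-SVP in the gas phase. Its partner is a 50.0 kcal/mol barrier in free energy (low modes after Grimme, 1 M) above the reactant at its lowest located minimum at ωB97M-V/def2-TZVP//B3LYP-D3(BJ)/def2-SVP in the gas phase.

B: All of these start from the reactant at its lowest located minimum. Is there another zero?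

A: The minimum at the reactant end of the path is a starting point of its own. From there the climb comes to a 49.6 kcal/mol barrier in electronic energy above the minimum at the reactant end of the path at ωB97M-V/def2-TZVP//B3LYP-D3(BJ)/def2-SVP in the gas phase.

B: And where does the step lead?

A: The path ends with a reaction energy in electronic energy between the minima at the two ends of the path at B3LYP-D3(BJ)/def2-SVP in the gas phase that comes to 0.3 kcal/mol. The path also has a reaction energy in electronic energy between the minima at the two ends of the path at ωB97M-V/def2-TZVP//B3LYP-D3(BJ)/def2-SVP in the gas phase that comes to 0.9 kcal/mol. The products have a reaction energy in electronic energy between the separate, relaxed molecules of the two sides at ωB97M-V/def2-TZVP//B3LYP-D3(BJ)/def2-SVP in the gas phase that comes to 7.3 kcal/mol. The blind forecast of -8.0 kcal/mol for the reaction energy in electronic energy between the separate, relaxed molecules of the two sides at ωB97M-V/def2-TZVP//B3LYP-D3(BJ)/def2-SVP in the gas phase was 15.3 kcal/mol too low.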